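Student: When somebody quotes the barrier for this elimination, which number is meant?

Tutor: Start with the molecule as drawn, `CS[C:3]([O:9][CH2:7][CH3:1])=[S:5]`. The central carbon C3 carries three groups: a methylthio group, the doubly bonded sulfur S5, and the oxygen O9. O9 holds an ethyl group through C7, and the methyl carbon C1 next to C7 bears H1. In the step `CS[C:3]([O:9][CH2:7][CH3:1])=[S:5]>>[CH2:1]=[CH2:7].CS[C:3](=[O:9])[SH:5]` the bond H1-S5 forms, while H1-C1 breaks and C7-O9 breaks. C1-C7 rises to a double bond, O9-C3 rises to a double bond, and C3-S5 drops to a single bond. At the transition state the reacting atoms form a ring of six atoms.

From the structures alone, the forecaster reasoned that a soft thiocarbonyl sulfur should take up the hydrogen readily. It reasoned that the plain ethyl group offers no helping substituent, so the climb should lie at the upper end for this kind of elimination. For the energy balance, the forecaster argued that the new carbonyl should largely pay for the weak bonds gained, so that the splitting into two molecules would cost only a slight amount.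

Now a convention is needed: barriers are counted from the reactant at its lowest located minimum; unless something else is named they are given in electronic energy, in the gas phase, at M06-2X/def2-TZVP//B3LYP-D3(BJ)/def2-SVP. For this saddle point the calculation gives a barrier in electronic energy above the reactant at its lowest located minimum at M06-2X/def2-TZVP//B3LYP-D3(BJ)/def2-SVP in the gas phase that comes to 47.3 kcal/mol. On the height of the climb, the blind forecast of 35.0 kcal/mol for the barrier in electronic energy above the reactant at its lowest located minimum at M06-2X/def2-TZVP//B3LYP-D3(BJ)/def2-SVP in the gas phase was 12.3 kcal/mol too low. Counting from the other starting point gives a barrier in electronic energy above the minimum at the reactant end of the path at M06-2X/def2-TZVP//B3LYP-D3(BJ)/def2-SVP in the gas phase that comes to 47.3 kcal/mol. The products lie at a 16.4 kcal/mol reaction energy in electronic energy between the separate, relaxed molecules of the two sides at M06-2X/def2-TZVP//B3LYP-D3(BJ)/def2-SVP in the gas phase. The blind forecast of 6.0 kcal/mol for the reaction energy in electronic energy between the separate, relaxed molecules of the two sides at M06-2X/def2-TZVP//B3LYP-D3(BJ)/def2-SVP in the gas phase was 10.4 kcal/mol too low.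

Next, keep the geometries and change the level: on the geometries optimised at B3LYP-D3(BJ)/def2-SVP, the saddle point's and those of the minima on both sides, the barrier in electronic energy above the reactant at its lowest located minimum in the gas phase comes to 40.0 kcal/mol at B3LYP-D3(BJ)/def2-SVP, 48.7 kcal/mol at M06-2X/def2-SVP, 42.6 kcal/mol at PBE0-D3(BJ)/def2-SVP and 47.3 kcal/mol at M06-2X/def2-TZVP. Against the geometry's own level, going from B3LYP-D3(BJ)/def2-SVP to M06-2X/def2-SVP//B3LYP-D3(BJ)/def2-SVP, in electronic energy in the gas phase, raises the barrier, counted from the reactant at its lowest located minimum, by 8.6 kcal/mol. Likewise, going from B3LYP-D3(BJ)/def2-SVP to PBE0-D3(BJ)/def2-SVP//B3LYP-D3(BJ)/def2-SVP, in electronic energy in the gas phase, raises the barrier, counted from the reactant at its lowest located minimum, by 2.5 kcal/mol. The medium comes at the end: going from the gas phase to a conductor-like polarizable continuum model of toluene at B3LYP-D3(BJ)/def2-SVP, in electronic energy, moves the barrier, counted from the reactant at its lowest located minimum, by 0.9 kcal/mol, which counts as about the same. For the second medium, going from the gas phase to a conductor-like polarizable continuum model of acetonitrile at B3LYP-D3(BJ)/def2-SVP, in electronic energy, lowers the barrier, counted from the reactant at its lowest located minimum, by 1.7 kcal/mol.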